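The question is which alkene geometry the ring opening of this substituted ketone reaches over the lower barrier, and what can be said about the two transition states.

In the drawn structure `CO[C:6]1=[CH:9][C@@H:1](C[Si](C)(C)C)[C:5]1=O`, C5 carries the ring carbonyl oxygen. C6, next to it, bears the methoxy group and is doubly bonded to C9, which carries one hydrogen. C1 closes the ring between C9 and C5 and carries a hydrogen and the trimethylsilylmethyl group. The reactant of the other path, `CO[C:6]1=[CH:9][C@H:1](C[Si](C)(C)C)[C:5]1=O`, is its mirror image, drawn with the opposite configuration at C1. The hand drawn is arbitrary, as either enantiomer can take either path. The ring in both has four atoms.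

The opening has to break C5-C1. C5-C6 rises to a double bond, so the ring carbonyl becomes a ketene. C9-C1 rises to a double bond, and C6-C9 drops to a single bond. The same bonds change on both paths, and what separates them is the geometry of the new alkene between C9 and C1. The E-alkene path is `CO[C:6]1=[CH:9][C@@H:1](C[Si](C)(C)C)[C:5]1=O>>CO[C:6](/[CH:9]=[CH:1]/C[Si](C)(C)C)=[C:5]=O`. The Z-alkene path is `CO[C:6]1=[CH:9][C@H:1](C[Si](C)(C)C)[C:5]1=O>>CO[C:6](/[CH:9]=[CH:1]\C[Si](C)(C)C)=[C:5]=O`.

The forecaster reasoned that this would be a conrotatory electrocyclic ring opening, with the paths differing in the sense in which C1 rotates. The forecaster pictured the silylmethyl group swinging outward on the E-alkene path and the hydrogen on C1 swinging inward. The forecaster pictured the reverse on the Z-alkene path. The forecaster reasoned that inward rotation would push the filled orbitals and the size of the group into the region where the new pi system develops at C5. The forecaster judged that the trimethylsilylmethyl group would be a strong electron donor and large. Hydrogen was thought to tolerate inward rotation well. The forecaster reasoned that the methoxy group on C6 would act on both paths equally. The forecaster expected that the E-alkene path would have the clearly lower barrier. The forecaster also guessed the size of the gap between the two.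

Unless something else is named, an energy here is an electronic energy at ωB97M-V/def2-TZVP on geometries from B3LYP-D3(BJ)/def2-SVP in the gas phase, and a barrier is counted from the reactant at its lowest located minimum. As for the two barriers from the calculation, the blind forecast that the E-alkene path would have the lower barrier holds: the barrier in electronic energy above the reactant at its lowest located minimum at ωB97M-V/def2-TZVP//B3LYP-D3(BJ)/def2-SVP in the gas phase on the Z-alkene path, 38.4 kcal/mol, is higher than that on the E-alkene path, 30.8 kcal/mol. Turning to the size of the gap: the blind forecast of 5.0 kcal/mol for the gap by which the E-alkene path would lie below the other, both barriers taken in electronic energy above the reactant at its lowest located minimum at ωB97M-V/def2-TZVP//B3LYP-D3(BJ)/def2-SVP in the gas phase, came out 2.6 kcal/mol too small.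

The E-alkene path is favoured over the Z-alkene path, of the paths computed; in the calculation, the barrier in electronic energy above the reactant at its lowest located minimum at ωB97M-V/def2-TZVP//B3LYP-D3(BJ)/def2-SVP in the gas phase of the E-alkene path lies 7.6 kcal/mol below that of the Z-alkene path.

What remains is to set the two transition states side by side. By bond order is meant the Wiberg bond order in the IAO basis, by charge the IAO charge, at B3LYP-D3(BJ)/def2-SVP. How far has each opening come at its saddle point? Along the E-alkene path, the E-alkene transition state is central. Along the Z-alkene path, the Z-alkene transition state is late.

What of the two atoms of the breaking bond, C5 and C1? Here the two paths are about the same in the charge on C5 and the charge on C1, all at the transition state.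

The two products differ in the alkene geometry alone. For the step as a whole, the reaction energy in electronic energy between the separate, relaxed molecules of the two sides at ωB97M-V/def2-TZVP//B3LYP-D3(BJ)/def2-SVP in the gas phase on the Z-alkene path, 12.4 kcal/mol, and that on the E-alkene path, 11.5 kcal/mol, are about the same.

Taken at the level of the geometries themselves, the barrier in electronic energy above the reactant at its lowest located minimum at B3LYP-D3(BJ)/def2-SVP in the gas phase on the Z-alkene path, 34.5 kcal/mol, is higher than that on the E-alkene path, 27.1 kcal/mol.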